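I start with the drawing: `CN1[CH2:3][C:4](c2ccc(C#N)cc2)=[C:7](C)[CH2:5]1>>Cn1[cH:3][c:4](-c2ccc(C#N)cc2)[c:7](C)[cH:5]1.[H][H]`. C3 and C5 both sit next to the ring nitrogen, and that nitrogen carries a methyl group. H3 sits on C3, and H5 sits on C5. C4 carries the cyanophenyl group. C7 carries a methyl group. C4 and C7 share the double bond, with C3 bonded to C4 and C5 bonded to C7. So I commit to the bond changes: H3-C3 breaks, C5-H5 breaks, and H3-H5 forms. C3-C4 rises to a double bond, C7-C5 rises to a double bond, and C4-C7 drops to a single bond.

As drawn, from left to right, this step is a loss of dihydrogen from a five-membered ring (a 1,4-elimination across the ring).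

How hard should that be? From the structures one would expect the two hydrogens to have to meet above one face of the ring. The forecaster reasoned that the ring must fold to let them meet. The forecaster argued that both carbon-hydrogen bonds must stretch before the new bond gains strength. The forecaster judged this geometrically demanding. The forecaster thought the nitrogen should ease the barrier somewhat. The forecaster expected the cyanophenyl and methyl groups to have a small effect. The forecaster thought the new ring should repay much of the cost of the broken bonds. It concluded that the balance should sit close to neutral and mildly downhill.

Now I need numbers, and a convention for them. Unless something else is named, an energy here is an electronic energy at ωB97M-V/def2-TZVP on geometries from B3LYP-D3(BJ)/def2-SVP in the gas phase, and a barrier is counted from the reactant at its lowest located minimum.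

I take the bare electronic energy as my base. The calculation finds a 47.9 kcal/mol barrier in electronic energy above the reactant at its lowest located minimum at ωB97M-V/def2-TZVP//B3LYP-D3(BJ)/def2-SVP in the gas phase. The blind forecast of 44.0 kcal/mol for the barrier in electronic energy above the reactant at its lowest located minimum at ωB97M-V/def2-TZVP//B3LYP-D3(BJ)/def2-SVP in the gas phase lies 3.9 kcal/mol under the calculated value.

I move one kind of energy at a time. Zero-point energy is the vibrational energy a molecule keeps even in its lowest state. With it included, I have a 43.3 kcal/mol barrier in electronic energy with zero-point energy above the reactant at its lowest located minimum at ωB97M-V/def2-TZVP//B3LYP-D3(BJ)/def2-SVP in the gas phase. Enthalpy comes next, with a 42.9 kcal/mol barrier in enthalpy above the reactant at its lowest located minimum at ωB97M-V/def2-TZVP//B3LYP-D3(BJ)/def2-SVP in the gas phase. I commit to free energy now, and the harmonic treatment yields a 43.8 kcal/mol barrier in free energy (harmonic, 1 atm) above the reactant at its lowest located minimum at ωB97M-V/def2-TZVP//B3LYP-D3(BJ)/def2-SVP in the gas phase. The low modes get their own treatment, and I write a 43.7 kcal/mol barrier in free energy (low modes after Grimme, 1 atm) above the reactant at its lowest located minimum at ωB97M-V/def2-TZVP//B3LYP-D3(BJ)/def2-SVP in the gas phase. The standard state is the last switch, and I note a 43.8 kcal/mol barrier in free energy (harmonic, 1 M) above the reactant at its lowest located minimum at ωB97M-V/def2-TZVP//B3LYP-D3(BJ)/def2-SVP in the gas phase and a 43.7 kcal/mol barrier in free energy (low modes after Grimme, 1 M) above the reactant at its lowest located minimum at ωB97M-V/def2-TZVP//B3LYP-D3(BJ)/def2-SVP in the gas phase.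

Where does the count start? The minimum at the reactant end of the path is a starting point of its own, and from it I read a 47.9 kcal/mol barrier in electronic energy above the minimum at the reactant end of the path at ωB97M-V/def2-TZVP//B3LYP-D3(BJ)/def2-SVP in the gas phase.

Now I follow the step to its end. The path ends on a reaction energy in electronic energy between the minima at the two ends of the path at ωB97M-V/def2-TZVP//B3LYP-D3(BJ)/def2-SVP in the gas phase that comes to 5.8 kcal/mol. I set down a reaction energy in electronic energy between the minima at the two ends of the path at B3LYP-D3(BJ)/def2-SVP in the gas phase that comes to 3.8 kcal/mol. The separate molecules come with a reaction energy in electronic energy between the separate, relaxed molecules of the two sides at ωB97M-V/def2-TZVP//B3LYP-D3(BJ)/def2-SVP in the gas phase that comes to 7.4 kcal/mol. The blind forecast of -4.0 kcal/mol for the reaction energy in electronic energy between the separate, relaxed molecules of the two sides at ωB97M-V/def2-TZVP//B3LYP-D3(BJ)/def2-SVP in the gas phase lies 11.4 kcal/mol under the calculated value.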